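In `COC(=O)c1ccc(/[C:9]([CH3:6])=[CH:1]/[CH:4]=[O:8])cc1>>COC(=O)c1ccc([C:9](=[CH2:6])/[CH:1]=[CH:4]\[OH:8])cc1`, one bond has to be made, H6-O8, and one has to be broken, H6-C6. As drawn, from left to right, this step is a [1,5] sigmatropic shift of hydrogen from a methyl group, cis to the carbonyl group, to the oxygen of an enone or enal, giving a dienol. The reactant is an enal: the aldehyde carbon C4, double-bonded to the carbonyl oxygen O8 and carrying one hydrogen, is joined to C1, and C1, with one hydrogen of its own, is double-bonded to C9. O8 bears no hydrogen in the reactant. C9 carries no hydrogen either; its two further substituents are the methyl group C6, which holds H6 and two other hydrogens, and a benzene ring, the one ring in the molecule. That ring bears a methyl ester group para to C9. The reacting atoms make up an open chain of five heavy atoms, running C6, C9, C1, C4, O8, with H6 on the C6 end at the start and on the O8 end in the product. In the product, O8 bears the former H6 as a hydroxyl group, and C6 is a methylene end with two hydrogens. C6-C9 rises to a double bond and C1-C4 rises to a double bond, while C9-C1 drops to a single bond and C4-O8 drops to a single bond. Across the new C1-C4 double bond, C9 and O8 stand cis as drawn. Gas phase, electronic energies, barriers from the reactant at its lowest located minimum; the geometries come from B3LYP-D3(BJ)/def2-SVP. This step's barrier is 26.7 kcal/mol at B3LYP/def2-SVP and 26.4 kcal/mol at B3LYP-D3(BJ)/def2-SVP: it moves by -0.3 kcal/mol. The moves of 225 steps computed alike in its class have the median -0.3 kcal/mol; the middle eight tenths reach from -0.6 kcal/mol to +0.2 kcal/mol: this step lies inside that span. A small median move, -0.3 kcal/mol: the allowance is what to mind; take the barrier at B3LYP/def2-SVP of a next step computed alike and add the median of its class; the barrier at B3LYP-D3(BJ)/def2-SVP should lie within 0.5 kcal/mol of that: for eight of ten or more of the counted steps the allowance was enough. With nothing added this step's barriers at B3LYP/def2-SVP and at B3LYP-D3(BJ)/def2-SVP lie 0.3 kcal/mol apart; once the median is added the distance is 0.0 kcal/mol (the sum: 26.4 kcal/mol): within the allowance. This step is one of the 225 steps counted.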